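Let us begin with what the forecaster had on the board: the two structures, the bonds that change, the level, the medium and what was asked. Every number of the calculation was hidden from it. The reaction as drawn is `C/[C:3](N)=[N:4]\[CH2:5][NH2:7]>>C[C:3](N)([N:4]=[CH2:5])[NH2:7]`.

We read the left side slowly. C3 carries a methyl group and an amino group, and it is doubly bonded to N4. N4 is joined to the methylene carbon C5, and C5 carries the amino nitrogen N7. Now the right side. N7 is bonded to C3, which bears two amino groups, a methyl group and N4. N4 and C5 share the double bond. Four bonds are involved: C3-N7 forms, C5-N7 breaks, C3-N4 drops to a single bond and C5-N4 rises to a double bond. The methyl group and the original amino group stay on C3 throughout, and N4 stays bonded to both carbons. We keep our eyes on three atoms, then: N7, and the two carbons it moves between.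

From here the forecaster went on alone. The forecaster pictured a ring of four atoms, C3, N4, C5 and N7, with N7 bridging the two carbons. The forecaster reasoned that the lone pair of N7 should attack C3 and that the bond to C5 should give way in the same motion. The forecaster argued that this small ring and the reorganised pi system should be what the barrier has to pay for. The forecaster thought the amino group on C3 would help somewhat. It still expected the small ring to weigh on the barrier, and it guessed a figure for that barrier. The forecaster reasoned that the product would give up the conjugated amidine for an isolated imine. The forecaster concluded that the transition state should be late, past the midpoint of the path. Then the forecaster guessed a length for the forming C3-N7 bond and a length for the breaking C5-N7 bond.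

Now we leave the forecast and open the calculation, taking the geometry first. On the forming side, the optimised structures have C3-N7 at 1.46 Å at the product end of the path and C3-N7 at 1.62 Å at the transition state. The forecast of 1.85 Å for C3-N7 was 0.23 Å too long. On the breaking side, the path starts from C5-N7 at 1.47 Å at the reactant end of the path and arrives at C5-N7 at 1.76 Å at the transition state. The forecast of 2.05 Å for C5-N7 was 0.29 Å too long.

How high does the path climb to reach this geometry? Energies are given in electronic energy at M06-2X/def2-TZVP//B3LYP-D3(BJ)/def2-SVP in the gas phase, unless something else is named, and a barrier is counted from the minimum at the reactant end of the path. Keeping the structures of the saddle point and of the minima on both sides as B3LYP-D3(BJ)/def2-SVP gave them, the barrier in electronic energy above the minimum at the reactant end of the path in the gas phase is 63.0 kcal/mol at B3LYP-D3(BJ)/def2-SVP, 61.4 kcal/mol at ωB97M-V/def2-TZVP and 63.2 kcal/mol at M06-2X/def2-TZVP. The blind forecast of 46.0 kcal/mol for the barrier in electronic energy above the minimum at the reactant end of the path at M06-2X/def2-TZVP//B3LYP-D3(BJ)/def2-SVP in the gas phase was 17.2 kcal/mol too low.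

What does the path look like between its two ends? The path runs in one stage. And how far have the bonds come at the top? By bond order is meant the Wiberg bond order in the IAO basis, by charge the IAO charge, at B3LYP-D3(BJ)/def2-SVP. The two bonds to N7 show a bond order of 0.78 for C3-N7 at the transition state and a bond order of 0.65 for C5-N7. The two bonds to N4 show a bond order of 1.06 for C3-N4 and a bond order of 1.33 for C5-N4. For the migrating nitrogen we read -0.56 e on N7 at the reactant end of the path and -0.39 e on N7 at the transition state. For the carbon it moves onto we read 0.28 e on C3 at the reactant end of the path and 0.36 e on C3 at the transition state. The motion across the barrier comes with a single imaginary frequency of 564i cm-1, and of the stretching of the two forming and breaking bonds in the imaginary mode, C5-N7 makes up 91%. Now we set the two bonds to N7 against their own end points. C3-N7 stands at 77% of its change in bond order at the transition state, and C5-N7 stands at 36% of its change in bond order. The two forming and breaking bonds have made 56% of their change in bond order on average. The blind forecast that the transition state would be late does not hold: the saddle point is central.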